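The groups at the reacting atoms can be read directly off the step as drawn: `CC(=O)N(C)[C@@]1(C)C[C@:4]2(C)[N:2]=[N:6][C@H:1]1[N:5]=[N:8]2>>CC(=O)N(C)[C@@]1(C)C[C:4](C)=[N:2][N:6]=[CH:1]1.[N:5]#[N:8]`. The step drawn here, read from left to right, is a retro-Diels-Alder loss of dinitrogen from the bicyclic adduct of an azine and an alkene. C4 carries a methyl group, has a methylene group as its neighbour in the carbon bridge, and is bonded to N2 and N8. C1 carries one hydrogen and is bonded to N6, to N5 and to a quaternary carbon. That quaternary carbon bears a methyl group and the nitrogen of a tertiary amide, and this amide nitrogen in turn carries a methyl group and an acetyl group. The two bridgehead carbons therefore differ as drawn: C4 has a methyl group and no hydrogen, while C1 has a hydrogen and stands next to the carbon that bears the amide.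

Three bridges of two atoms each span C4 and C1. One bridge is the methylene group bonded to the quaternary carbon, a second is N2 and N6, joined by a double bond, and the third is N5 and N8, also joined by a double bond. Any two of these bridges make up a six-membered ring, so the reactant holds three such rings.

Read from left to right, two bonds break: C4-N8 and N5-C1. The atoms N5 and N8 leave the bicycle as `[N:5]#[N:8]`, and N8-N5 rises to a triple bond. On the side that stays, C4-N2 rises to a double bond, C1-N6 rises to a double bond, and N6-N2 drops to a single bond. The bridge of N5 and N8 is gone, so one six-membered ring remains, made up of C4, N2, N6, C1, the quaternary carbon and the methylene group. This ring is the organic product, `CC(=O)N(C)[C@]1(C)[CH:1]=[N:6][N:2]=[C:4](C)C1`, in which two carbon-nitrogen double bonds are linked through N6-N2. The methyl group stays on C4 and the hydrogen stays on C1. The quaternary carbon keeps its methyl group and its amide substituent. Three stereocentres are drawn in the reactant, and in the product the quaternary carbon is the one stereocentre left. Energies are electronic, at B3LYP-D3(BJ)/def2-SVP in the gas phase, counted from the minimum at the reactant end of the path; how far a bond has come means the share made of its change in Wiberg bond order between the path's two ends. This step's barrier is 10.0 kcal/mol and its reaction energy -33.2 kcal/mol. The saddle point has C4-N8 at 1.84 Å (bond order 0.53) and N5-C1 at 1.80 Å (bond order 0.58). The 376 steps of its class, computed alike, have a median of 39% for how far the two breaking bonds have come at the saddle point, and eight of ten lie between 36% and 42%; here it is 43% on the mean: this step lies at the upper edge of that span, within a point of its end. These steps split at their median reaction energy, -35.3 kcal/mol: the more downhill half has its saddle points at a median of 38%, the other half at 39%: within a point of each other: in this class the two halves do not part; this step is of the less downhill half. Three classes computed alike, in the order of their median reaction energies, each with that median and with the median of how far the bonds have come at its saddle points: this step's class, 376 steps: -35.3 kcal/mol, 39%; a 1,3-dipolar cycloaddition of a nitrone to a thiocarbonyl group, 32 steps: -15.2 kcal/mol, 34%; a Chugaev elimination, 110 steps: +5.0 kcal/mol, 46%. In this step's class the bonds have come within 3 points of the class's median in eight of ten or more of the steps: so much to allow for on a next step of the class.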